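`COC(=O)[C:2]1=[C:5](Br)[N:10](C)[C:4](=[O:6])[C:9]1=[O:7]>>COC(=O)[C:2](/[C:5](Br)=[N:10]/C)=[C:9]=[O:7].[C-:4]#[O+:6]`

`COC(=O)[C:2]1=[C:5](Cl)[N:10](C)[C:4](=[O:6])[C:9]1=[O:7]>>COC(=O)[C:2](/[C:5](Cl)=[N:10]/C)=[C:9]=[O:7].[C-:4]#[O+:6]`

The pair shown is made of two reactions of a single class: from left to right as drawn, a loss of carbon monoxide from a pyrrole-2,3-dione to an imidoylketene each time.

The single change between the two structures is the halogen on C5: bromine in the bromo member, chlorine in the chloro member. On the left-hand side of each reaction stands one molecule, built on a five-membered ring. The ring atoms are C2, C5, N10, C4 and C9, with O6 on C4 and O7 on C9 as carbonyl oxygens, an ester group on C2 and a methyl group on N10. On the right-hand side stand two molecules: carbon monoxide, made of C4 and O6, and an open-chain imidoylketene, in which C2 is bonded to C5 and C9. In both members, N10-C4 and C4-C9 are gone, and the ring is open. C4-O6 is drawn as a triple bond on the right-hand side. C2-C9 rises to a double bond, N10-C5 rises to a double bond, and C2-C5 drops to a single bond. The halogen stands on C5 on both sides of each reaction, and C5 is an atom whose bonds change. Neither broken bond involves C5; N10, its neighbour, is one end of N10-C4.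

Reactants and products keep the structures optimised at B3LYP-D3(BJ)/def2-SVP, where their harmonic frequencies are computed as well; lower means more negative or less positive, and a lower member is named only where the two differ by more than 1.0 kcal/mol; the reaction energies compared come from the single level B3LYP-D3(BJ)/def2-SVP, for the gas phase; both reaction energies are defined alike: the difference between the separate, relaxed molecules of the two sides, with the left-hand side subtracted; the conditions behind a free energy are an ideal gas at 1 atm for each molecule, and 298.15 K; one molecule ends as two in both reactions: translation and rotation are gained at the cost of vibration, a gain of entropy that the free energy counts and the electronic energy does not. For the reaction energy in electronic energy the calculation returns 30.8 kcal/mol for the bromo member and 32.0 kcal/mol for the chloro member; the two differ by 1.2 kcal/mol, with the bromo member the lower. The reaction energies in free energy are 14.0 kcal/mol (the bromo member) and 15.5 kcal/mol (the chloro member); the difference comes to 1.5 kcal/mol, and the lower value belongs to the bromo member. Subtracting the bromo member's reaction energy from the chloro member's gives the energy of a formal exchange: the chloro member's reaction forwards, the bromo member's backwards. The bromo member's reaction energy shifts by -16.8 kcal/mol between electronic energy and free energy; the chloro member's shifts by -16.5 kcal/mol; that takes the difference from +1.2 kcal/mol to +1.5 kcal/mol: a change of 0.3 kcal/mol. From 139 reactions of this class 202 pairs were formed and counted: 0.4 kcal/mol is the median size of a difference's change, 16.5 kcal/mol that of a reaction energy's shift; in eight pairs out of ten the change is 0.8 kcal/mol or less; a lower member can be named in electronic energy in 150 pairs: in free energy the same member is lower in 144, the other in none, and the call is too close in 6; this pair is part of that count. Looking ahead to the next pair of this class, the difference in free energy can be put equal to the one in electronic energy, a rule that is off by 0.8 kcal/mol or less eight times out of ten; in 144 of the 150 ranked pairs the lower member stays the same; for a single reaction energy the median shift is 16.5 kcal/mol, two times the difference's 0.4 kcal/mol or more; whether the harmonic treatment is right in itself, these counts do not say. The rule, applied to this pair, misses by 0.3 kcal/mol, within the 0.8 kcal/mol allowed; and the bromo member keeps the lower reaction energy from electronic energy to free energy.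

How often such an estimate holds was counted on some computed cases of the class; for further cases it may hold less often.

On the same geometries the more reliable ωB97M-V/def2-TZVP gives electronic reaction energies of +23.3 kcal/mol for the bromo member and +24.3 kcal/mol for the chloro member.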